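`C[CH:8]([CH3:5])[S@@:1](C)=[N:7]C(=O)c1cccc(Cl)c1`

A: Start with the drawing. S1 carries a methyl group and is joined to N7 by a double bond. N7 bears a benzoyl group with chlorine at the meta position. S1 is also bonded to C8, and C8 carries two methyl carbons, one of which is C5, the carbon that holds H5.

B: So H5 and N7 are the atoms to watch. Write out the step.

A: `C[CH:8]([CH3:5])[S@@:1](C)=[N:7]C(=O)c1cccc(Cl)c1>>C[CH:8]=[CH2:5].C[S:1][NH:7]C(=O)c1cccc(Cl)c1`

B: Which bonds change?

A: H5-N7 forms, H5-C5 breaks and C8-S1 breaks, while C5-C8 rises to a double bond and S1-N7 drops to a single bond.

A: As drawn, from left to right, this step is a syn elimination of a sulfilimine over five centres, the nitrogen taking the beta hydrogen, giving an alkene and a sulfenamide.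

B: What should set the height of the barrier?

A: The forecaster reasoned that the acyl group would make N7 a weaker internal base, and that this would raise the barrier somewhat. It argued that the methyl group on C8 would stabilise partial positive character there and lower the barrier. It judged that the carbon-sulfur bond would be weak. It also expected the hydrogen transfer to nitrogen to be geometrically easy.

B: And the balance of the whole step?

A: The forecaster reasoned that a carbon-hydrogen and a weak carbon-sulfur bond would be traded for a carbon-carbon pi bond and a nitrogen-hydrogen bond. It expected the electronic balance to end slightly downhill.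

B: Now the energies.

A: The setting, unless another is named: electronic energy, ωB97M-V/def2-TZVP//B3LYP-D3(BJ)/def2-SVP, the gas phase, with a barrier measured from the reactant at its lowest located minimum. The calculation finds a 34.4 kcal/mol barrier in electronic energy above the reactant at its lowest located minimum at ωB97M-V/def2-TZVP//B3LYP-D3(BJ)/def2-SVP in the gas phase. The blind forecast of 27.0 kcal/mol for the barrier in electronic energy above the reactant at its lowest located minimum at ωB97M-V/def2-TZVP//B3LYP-D3(BJ)/def2-SVP in the gas phase turned out 7.4 kcal/mol too low.

B: What comes with zero-point energy?

A: That kind of energy brings a 30.7 kcal/mol barrier in electronic energy with zero-point energy above the reactant at its lowest located minimum at ωB97M-V/def2-TZVP//B3LYP-D3(BJ)/def2-SVP in the gas phase.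

B: And enthalpy?

A: Here the saddle point stands at a 30.5 kcal/mol barrier in enthalpy above the reactant at its lowest located minimum at ωB97M-V/def2-TZVP//B3LYP-D3(BJ)/def2-SVP in the gas phase.

B: What is the free energy of activation?

A: The free energy of activation is the free energy of the saddle point minus that of the reactant, each taken at a chosen temperature and standard state. The climb comes out as a 31.0 kcal/mol barrier in free energy (harmonic, 1 atm) above the reactant at its lowest located minimum at ωB97M-V/def2-TZVP//B3LYP-D3(BJ)/def2-SVP in the gas phase.

B: How are the low modes handled?

A: Their treatment yields a 30.8 kcal/mol barrier in free energy (low modes after Grimme, 1 atm) above the reactant at its lowest located minimum at ωB97M-V/def2-TZVP//B3LYP-D3(BJ)/def2-SVP in the gas phase.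

B: And the standard state?

A: A change of standard state gives a 31.0 kcal/mol barrier in free energy (harmonic, 1 M) above the reactant at its lowest located minimum at ωB97M-V/def2-TZVP//B3LYP-D3(BJ)/def2-SVP in the gas phase. Beside it stands a 30.8 kcal/mol barrier in free energy (low modes after Grimme, 1 M) above the reactant at its lowest located minimum at ωB97M-V/def2-TZVP//B3LYP-D3(BJ)/def2-SVP in the gas phase.

B: From where else can the count begin?

A: The minimum at the reactant end of the path is a starting point of its own, and there we have a 34.4 kcal/mol barrier in electronic energy above the minimum at the reactant end of the path at ωB97M-V/def2-TZVP//B3LYP-D3(BJ)/def2-SVP in the gas phase.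

B: Where does the step lead?

A: The path ends with a reaction energy that comes to -1.2 kcal/mol in electronic energy between the minima at the two ends of the path at ωB97M-V/def2-TZVP//B3LYP-D3(BJ)/def2-SVP in the gas phase. The other level records a reaction energy that comes to -8.1 kcal/mol in electronic energy between the minima at the two ends of the path at B3LYP-D3(BJ)/def2-SVP in the gas phase. The calculation also has a reaction energy that comes to 5.5 kcal/mol in electronic energy between the separate, relaxed molecules of the two sides at ωB97M-V/def2-TZVP//B3LYP-D3(BJ)/def2-SVP in the gas phase. The blind forecast of -3.0 kcal/mol for the reaction energy in electronic energy between the separate, relaxed molecules of the two sides at ωB97M-V/def2-TZVP//B3LYP-D3(BJ)/def2-SVP in the gas phase turned out 8.5 kcal/mol too low.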